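`Br[C:9](=[CH2:2])[CH:7]=[O:6].C1[CH:8]=[CH:1]1>>Br[C:9]1=[CH:7][O:6][C@@H:1]2C[C@@H:8]2[CH2:2]1`

`CC[C:9](=[CH2:2])[CH:7]=[O:6].C1[CH:8]=[CH:1]1>>CC[C:9]1=[CH:7][O:6][C@@H:1]2C[C@@H:8]2[CH2:2]1`

As drawn, from left to right, either reaction is a hetero-Diels-Alder reaction of a heterodiene with an alkene.

The one change between the two structures is the group on C9: a bromine atom in the bromo member, an ethyl group in the ethyl member. Everything else is shared. Each heterodiene is an unsaturated aldehyde, whose methylene carbon C2 is double-bonded to C9, and whose C9 carries the aldehyde carbon C7 with its oxygen O6. The alkene is cyclopropene, with C8 and C1 as its doubly bonded carbons. In both members two new bonds form, C2-C8 and O6-C1, and no bond breaks outright: C8-C1, C2-C9 and C7-O6 drop to single bonds, while C9-C7 rises to a double bond. C9 forms no new bond itself; it stands next to C2, which does. Each product holds a six-membered ring of O6, C1, C8, C2, C9 and C7, fused at C1 and C8 to a three-membered ring, with the bromine atom or the ethyl group still on C9.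

At 1.0 kcal/mol or less a gap counts as too close to call; no structure is optimised anew for the other kind of energy: geometries and harmonic frequencies are those of B3LYP-D3(BJ)/def2-SVP; for either member a barrier is the height above the separated molecules; every barrier below is computed at B3LYP-D3(BJ)/def2-SVP in the gas phase; to get the zero-point-corrected energy, the harmonic vibrations' zero-point energy is added to the electronic energy. Each member's transition state is the exo one; the endo paths are not compared here.

The barriers in electronic energy are 8.0 kcal/mol for the bromo member and 12.0 kcal/mol for the ethyl member; between the two lies a gap of 4.0 kcal/mol, the bromo member being the lower.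

For the bromo member the barrier in the zero-point-corrected energy is 9.5 kcal/mol, for the ethyl member it is 13.4 kcal/mol; the bromo member's is the lower by 3.9 kcal/mol.

From electronic energy to the zero-point-corrected energy the bromo member's barrier moves by +1.5 kcal/mol and the ethyl member's by +1.4 kcal/mol; taken as the ethyl member's barrier less the bromo member's, the gap is +4.0 kcal/mol in electronic energy and +3.9 kcal/mol in the zero-point-corrected energy, a move of 0.1 kcal/mol.

Among 110 counted pairs that 138 reactions of the class form, the median size of a barrier's move is 1.7 kcal/mol, that of a gap's move 0.2 kcal/mol; 0.2 kcal/mol or less is the move of eight gaps in ten; where the gap is called in electronic energy, in 65 pairs, the order holds in the zero-point-corrected energy in 64, turns in none and is too close to call in 1; this pair is one of those counted.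

Should a further pair of this class come up, what the gap is in electronic energy serves as the estimate in the zero-point-corrected energy, and eight of ten stay within 0.2 kcal/mol of that; against a gap's 0.2 kcal/mol, a barrier's own median move is 1.7 kcal/mol: twice as much or more; the 0.2 kcal/mol comes from the spread of the gaps' moves and says nothing of the error of the harmonic treatment.

Here the gap moves by 0.1 kcal/mol, which is within the allowance of 0.2 kcal/mol; and the order stands: the lower barrier is the bromo member's in electronic energy and in the zero-point-corrected energy.

How often such an estimate holds was counted on some computed cases of the class; for further cases it may hold less often.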